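`O=c1o[cH:3][c:1](C(F)(F)F)[cH:6][cH:8]1.[CH:5]#[CH:7]>>O=C1O[C@@H:3]2[C:1](C(F)(F)F)=[CH:6][C@H:8]1[CH:5]=[CH:7]2`

`O=c1o[cH:3][c:1](C(F)(F)F)[cH:6][cH:8]1.CO[C:7]#[CH:5]>>CO[C:7]1=[CH:5][C@H:8]2C(=O)O[C@@H:3]1[C:1](C(F)(F)F)=[CH:6]2`

Each of the two reactions drawn here, read from left to right, is a Diels-Alder reaction of a 2-pyrone with an alkyne.

The single change between the two structures stands on C7 of the alkyne: the hydrogen member is drawn with ethyne, a hydrogen atom on C7, and the methoxy member with methoxyethyne, a methoxy group on C7. The varied group therefore stands on an atom that gains a bond. C5 bears a hydrogen atom in both members. The other partner is the same molecule in both: a six-membered ring of a ring oxygen, a carbonyl carbon and the four carbons C3, C1, C6 and C8. C3 is bonded to the ring oxygen and C8 to the carbonyl carbon, and the trifluoromethyl group stands on C1, next to C3. C3 and C8 are the ends of the diene. In both members two bonds form, C8-C5 and C3-C7, and no bond breaks. C1-C3 and C8-C6 drop to single bonds, and C6-C1 rises to a double bond. C5-C7, a triple bond in the alkyne, is a double bond in the product. The new six-membered ring runs through C3, C1, C6, C8, C5 and C7. Each product is a bridged bicyclic lactone with C3 and C8 as bridgeheads, joined by three two-atom bridges: the ester unit, the pair C1 and C6, and the pair C5 and C7.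

All barriers here are electronic energies in the gas phase; for either member a barrier is the height above the separated molecules; gaps of 1.0 kcal/mol or less are left uncalled; the energies at both levels rest on the geometries optimised at B3LYP-D3(BJ)/def2-SVP.

For the hydrogen member the barrier at B3LYP-D3(BJ)/def2-SVP is 18.4 kcal/mol, for the methoxy member it is 17.2 kcal/mol: the methoxy member has the lower one, by 1.2 kcal/mol.

At B3LYP-D3(BJ)/def2-TZVP one finds a barrier of 21.5 kcal/mol for the hydrogen member and of 20.9 kcal/mol for the methoxy member, a gap of 0.6 kcal/mol: too close to call.

The change from B3LYP-D3(BJ)/def2-SVP to B3LYP-D3(BJ)/def2-TZVP moves the hydrogen member's barrier by +3.1 kcal/mol and the methoxy member's by +3.7 kcal/mol; the methoxy member's barrier less the hydrogen member's makes a gap of -1.2 kcal/mol before the change and of -0.6 kcal/mol after, a move of 0.6 kcal/mol.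

Across 533 counted pairs of 315 reactions in this class, a single barrier moves by a median of 3.7 kcal/mol, the gap of a pair by a median of 0.5 kcal/mol, signs left aside; eight of ten gaps keep within 1.0 kcal/mol; 344 of the pairs have a gap that is called at B3LYP-D3(BJ)/def2-SVP: at B3LYP-D3(BJ)/def2-TZVP the order is kept in 296 of these, turned round in none and too close to call in 48; this pair is among those counted.

As for a further pair of this class, the gap at B3LYP-D3(BJ)/def2-TZVP is usually found within 1.0 kcal/mol of the gap at B3LYP-D3(BJ)/def2-SVP; a barrier by itself moves by 3.7 kcal/mol in the median, at least twice as far as a gap (0.5 kcal/mol); these numbers leave aside how near either level comes to the truth.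

The gap of this pair moves by 0.6 kcal/mol, which lies within the 1.0 kcal/mol of eight in ten; the pair's order, called at B3LYP-D3(BJ)/def2-SVP, comes too close to call at B3LYP-D3(BJ)/def2-TZVP.

How often such an estimate holds was counted on some computed cases of the class; for further cases it may hold less often.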